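Look at `C[CH:1](C)[CH:6]=O.CC(C)(N)[NH2:3]>>CC(C)(N)[NH:3][CH:6]=O.C[CH2:1]C`: H3-C1 and N3-C6 have to form, N3-H3 and C1-C6 have to break. In this step a carbon-hydrogen bond forms, a carbon-nitrogen bond forms, a carbon-carbon bond breaks and a hydrogen-nitrogen bond breaks; the steps of its class, steps that start from two molecules, taken from a public data set and computed anew, all share this pattern of bonds between the same elements. In the steps of one class the same bonds change and the same ones share an atom; the members have at most 10 non-hydrogen atoms.

What are you starting from? One partner is an aldehyde, isobutyraldehyde, `C[CH:1](C)[CH:6]=O`. Its C1 carries two methyl groups and one hydrogen, and its fourth bond goes to C6, the aldehyde carbon. C6 carries one hydrogen and a double bond to oxygen. The other partner is a diamine, `CC(C)(N)[NH2:3]`: a central carbon with two methyl groups and two amino groups on it. Which of those atoms react? N3 is the nitrogen of one amino group, and H3 is one of its two hydrogens. You can also see that all four species are neutral, with no formal charge anywhere in the drawing.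

Where does each piece travel? Follow two units: C6, with its hydrogen and its oxygen, passes from C1 to N3, while H3 passes from N3 to C1. At the saddle point the reacting atoms C1, C6, N3 and H3 form a ring of four atoms.

And what is new in the products? In `CC(C)(N)[NH:3][CH:6]=O` the new N3-C6 bond makes a formamide, and N3 now bears C6, one hydrogen and the central carbon. The other product is propane, `C[CH2:1]C`, where C1 now bears the former H3 in the position that C6 held.

Gas phase, electronic energies, barriers from the separated molecules; the geometries come from B3LYP-D3(BJ)/def2-SVP. Between M06-2X/def2-TZVP and ωB97M-V/def2-TZVP this step's barrier moves by +0.7 kcal/mol: from 65.1 kcal/mol to 65.8 kcal/mol. Its class, 90 steps computed alike, has a median of +0.6 kcal/mol for that change, with eight of ten from +0.1 kcal/mol to +1.1 kcal/mol: this step lies inside that span. In eight of ten or more of these steps the class's median, added to the barrier at M06-2X/def2-TZVP, gave the barrier at ωB97M-V/def2-TZVP to within 0.5 kcal/mol: on a next step of the class computed alike allow for that much. This step's own barriers, 65.1 kcal/mol at M06-2X/def2-TZVP and 65.8 kcal/mol at ωB97M-V/def2-TZVP, differ by 0.7 kcal/mol; the sum with the median, 65.7 kcal/mol, is 0.1 kcal/mol off, within the allowance. This step is itself among the 90 steps counted.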